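Which bonds have to be made and broken in `CO[C@:3]12[CH:7]=[CH:6][C@H:1]([C:8](=O)[O:4]1)[C:5](C)=[C:10]2OC>>CO[c:3]1[cH:7][cH:6][cH:1][c:5](C)[c:10]1OC.O=[C:8]=[O:4]`, and how does the barrier of this step stand within its class? The step drawn here, read from left to right, is a retro-Diels-Alder loss of carbon dioxide from the bicyclic adduct of a 2-pyrone and an alkyne. C1-C8 and C3-O4 break, and the drawing marks no bond that forms. The reactant `CO[C:10]1=[C:5](C)[C@@H:1]2[CH:6]=[CH:7][C@@:3]1(OC)[O:4][C:8]2=O` is a bicyclic molecule with C1 and C3 as its bridgeheads. Three bridges of two atoms each link these bridgeheads: C6 and C7, joined by a double bond; C5 and C10, joined by a double bond; and C8 and O4, a lactone link in which C8 also carries a carbonyl oxygen. C1 carries one hydrogen and is bonded to C5, C6 and C8. C3 carries a methoxy group and is bonded to C7, C10 and O4. C5 bears a methyl group, and C10 bears a second methoxy group. C8, O4 and the carbonyl oxygen make up the carbon dioxide `O=C=O`. The six carbons C1, C6, C7, C3, C10 and C5, in ring order, make up the benzene ring of `COc1cccc(C)c1OC`. Nothing was optimised in a solvent model: the gas-phase geometries are kept, and the energy in such a model is computed on them as they are; every barrier here is an electronic energy at B3LYP-D3(BJ)/def2-SVP; barriers are heights above the reactant at its lowest located minimum. This step has a barrier of 9.0 kcal/mol in the gas phase and one of 5.0 kcal/mol in a conductor-like polarizable continuum model of acetonitrile, a shift of -4.0 kcal/mol with the change of medium. In the class as counted, 367 steps, a median shift of -1.0 kcal/mol is found, and a span of -1.8 kcal/mol to -0.2 kcal/mol for eight of ten; this step is one of the counted; it lies below that span. Turning to a further step of this class, the barrier in the gas phase less 1.0 kcal/mol serves as the estimate of the one in the conductor-like model of acetonitrile; the margin on that is 0.8 kcal/mol, the farthest that the span runs from its median; the margin tells how well the one medium's barrier can stand in for the other's, nothing on the continuum model's accuracy; with 0.8 kcal/mol of margin on 1.0 kcal/mol, eight cases of ten share the sign of the shift, while its size runs from -1.8 kcal/mol to -0.2 kcal/mol. Worked through for this step, 9.0 kcal/mol less 1.0 kcal/mol equals 8.0 kcal/mol, while the conductor-like model of acetonitrile gives 5.0 kcal/mol; the two lie 3.0 kcal/mol apart, outside the margin; the barrier in the gas phase, left as it is, lies 4.0 kcal/mol from the value computed in the conductor-like model of acetonitrile.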